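`CCC(C)(C)[C:1]#[CH:3].C[S:4][OH:5]>>CCC(C)(C)[C:1](=[CH2:3])[S@:4](C)=[O:5]`

`CC(C)(c1ncco1)[C:1]#[CH:3].C[S:4][OH:5]>>CC(C)(c1ncco1)[C:1](=[CH2:3])[S@:4](C)=[O:5]`

The two reactions shown share their class: either one, taken from left to right as drawn, is a syn addition of a sulfenic acid to an alkyne over five centres, giving the vinyl sulfoxide.

The ethyl member and the oxazol-2-yl member have the same partner on the left-hand side, the sulfenic acid `C[S:4][OH:5]`, in which S4 carries a methyl group and O5, and O5 carries H5. Beside it stands a terminal alkyne in each case, with C3 as the end carbon and C1 as the inner carbon, bonded to a quaternary carbon that bears two methyl groups. In the ethyl member the remaining substituent on that quaternary carbon is an ethyl group. In the oxazol-2-yl member it is a five-membered ring, joined through its carbon between nitrogen and oxygen. Each right-hand side is a single molecule: `[CH2:3]=[C:1]([S@:4](C)=[O:5])C(C)(C)CC` for the ethyl member and `[CH2:3]=[C:1]([S@:4](C)=[O:5])C(C)(C)c1ncco1` for the oxazol-2-yl member. In both reactions C1-S4 forms, C3-H5 forms, O5-H5 breaks, and C3-C1 drops from a triple to a double bond. The sulfur-oxygen bond is drawn single on the left-hand side and double on the right-hand side. On both sides of each reaction the changed group is bonded to the quaternary carbon next to C1, two bonds from C1 and on none of the atoms whose bonds change.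

A difference of 1.0 kcal/mol or less is too close to call; above that, the lower reaction energy is the more negative or less positive one; the same structures, optimised at B3LYP-D3(BJ)/def2-SVP, are used for both kinds of energy, and the harmonic frequencies come from that level; the four reaction energies are computed at B3LYP-D3(BJ)/def2-SVP for the gas phase; both reaction energies are defined alike: the difference between the separate, relaxed molecules of the two sides, with the left-hand side subtracted; the conditions behind a free energy are an ideal gas at 1 atm for each molecule, and 298.15 K; where two molecules become one, the free motion of two is traded for vibration in one, and the entropy so lost puts the reaction energy in free energy above the electronic one.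

The ethyl member's reaction energy in electronic energy amounts to -24.9 kcal/mol, the oxazol-2-yl member's to -28.2 kcal/mol: a difference of 3.3 kcal/mol, and the oxazol-2-yl member lies lower.

In free energy the ethyl member shows a reaction energy of -8.9 kcal/mol, the oxazol-2-yl member one of -11.5 kcal/mol; the two differ by 2.6 kcal/mol, with the oxazol-2-yl member the lower.

Subtracting the ethyl member's reaction energy from the oxazol-2-yl member's gives the energy of a formal exchange: the oxazol-2-yl member's reaction forwards, the ethyl member's backwards.

From electronic energy to free energy, +16.0 kcal/mol is the shift of the ethyl member's reaction energy and +16.7 kcal/mol that of the oxazol-2-yl member's; the difference between the two changes by 0.7 kcal/mol, from -3.3 kcal/mol to -2.6 kcal/mol.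

For this class the count runs over 279 pairs, which draw on 200 reactions: the median sizes are 14.5 kcal/mol for the shift of a reaction energy and 0.4 kcal/mol for the change of a difference; in eight pairs out of ten the change stays at 0.7 kcal/mol or less; a lower member can be named in electronic energy in 191 pairs: in free energy the same member is lower in 178, the other in none, and the call is too close in 13; the pairs counted for the class include this pair.

For one more pair from the class, carry the difference in electronic energy over unchanged; eight times out of ten the difference in free energy lies within 0.7 kcal/mol of that; the ranking is kept in 178 of 191 ranked pairs; single reaction energies are shifted at least twice as much, 14.5 kcal/mol against 0.4 kcal/mol in the median; the 0.7 kcal/mol reflects how the differences scatter, not how accurate the harmonic treatment is.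

In this pair the difference changes by 0.7 kcal/mol, within the rule's 0.7 kcal/mol; the oxazol-2-yl member stays the lower member, in electronic energy and in free energy.

How often such an estimate holds was counted on some computed cases of the class; for further cases it may hold less often.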